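`C[N+:2]([B-:4](F)(F)[CH2:7][C:5](c1ccc(Cl)cc1)=[CH2:9])=[CH2:1]>>C[N:2]([B:4](F)F)[CH2:1][CH2:9][C:5](c1ccc(Cl)cc1)=[CH2:7]`

`C[N+:2]([B-:4](F)(F)[CH2:7][C:5](c1cccc(C#N)c1)=[CH2:9])=[CH2:1]>>C[N:2]([B:4](F)F)[CH2:1][CH2:9][C:5](c1cccc(C#N)c1)=[CH2:7]`

Read from left to right, both reactions drawn here are of one class: each is a transfer of the allyl group from boron to the imine carbon within the adduct of an allylborane with an imine, over a ring of six, giving an aminoborane.

The single change between the two structures is the aryl group on C5: a 4-chlorophenyl group in the 4-chlorophenyl member, a 3-cyanophenyl group in the 3-cyanophenyl member. The chlorine atom stands para to the point of attachment of its ring, the cyano group meta to that of its ring. The remaining atoms are common to both reactions. In each reactant, N2 carries a positive formal charge, bears a methyl group and is double-bonded to the methylene carbon C1. B4 carries a negative formal charge, bears two fluorine atoms and is bonded to N2 and to the methylene carbon C7. C7 is joined to C5, and C5 is double-bonded to the terminal methylene carbon C9. In the same step, the new bond C9-C1 forms and C7-B4 breaks. C5-C7 rises to a double bond, while C9-C5 and N2-C1 each drop to a single bond. The aryl group stands on C5, which keeps its three neighbours; C5 lies next to C7, which loses boron, and next to C9, which gains C1. Each product is an aminoborane free of formal charges: N2 bears the methyl group, C1 and B4 with its two fluorine atoms, C1 is linked through C9 to C5, and C5 carries the terminal methylene carbon C7 beside the aryl group.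

Which barrier is the lower is said only for gaps over 1.0 kcal/mol; all barriers here are electronic energies from one level, B3LYP-D3(BJ)/def2-SVP; the two barriers have the same kind of zero: the reactant at its lowest located minimum; one set of geometries, from the gas phase, serves both media.

In the gas phase, the 4-chlorophenyl member has a barrier of 11.6 kcal/mol and the 3-cyanophenyl member one of 13.6 kcal/mol: the 4-chlorophenyl member has the lower barrier, by 2.0 kcal/mol.

In a conductor-like polarizable continuum model of toluene the calculation gives 13.3 kcal/mol for the 4-chlorophenyl member and 14.8 kcal/mol for the 3-cyanophenyl member; between the two lies a gap of 1.5 kcal/mol, the 4-chlorophenyl member being the lower.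

From the gas phase to the conductor-like model of toluene the 4-chlorophenyl member's barrier moves by +1.7 kcal/mol and the 3-cyanophenyl member's by +1.2 kcal/mol: the gap (the 3-cyanophenyl member's barrier less the 4-chlorophenyl member's) goes from +2.0 kcal/mol to +1.5 kcal/mol and so moves by 0.5 kcal/mol.

Among 101 counted pairs that 97 reactions of the class form, the sizes of the moves have these medians: 1.2 kcal/mol for a barrier, 0.3 kcal/mol for a gap; for eight of ten gaps the move is 0.6 kcal/mol or less; 71 of the pairs have a gap that is called in the gas phase: in the conductor-like model of toluene the order is kept in 66 of these, turned round in none and too close to call in 5; this pair is among those counted.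

If a further pair of this class is in question, the gap in the conductor-like model of toluene is usually found within 0.6 kcal/mol of the gap in the gas phase; a barrier by itself moves by 1.2 kcal/mol in the median, at least twice as far as a gap (0.3 kcal/mol); these numbers leave aside how near the continuum model comes to the truth.

This pair's own move of the gap, 0.5 kcal/mol, lies within the 0.6 kcal/mol that covers eight cases of ten; the pair's order holds: the 4-chlorophenyl member has the lower barrier in the gas phase and in the conductor-like model of toluene.

How often such an estimate holds was counted on some computed cases of the class; for further cases it may hold less often.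

Each member's transition state is a boat; the chair paths are not compared here.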